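As drawn in `CC(C)[C:3](=[O:4])[N-:6][N+:2]#[C:1]c1ccccc1>>CC(C)[c:3]1[o:4][c:1](-c2ccccc2)[n:2][n:6]1`, a phenyl group sits on C1 and an isopropyl group on C3, and these two carbons are the ones that end up flanking O4.

As drawn, from left to right, this step is a ring closure of an N-acyl nitrile imine to a 1,3,4-oxadiazole.

The reactant `CC(C)[C:3](=[O:4])[N-:6][N+:2]#[C:1]c1ccccc1` is an open chain between C1 and C3. C3 carries O4 as a carbonyl oxygen and is joined to N6, N6 is joined to N2, and N2 is joined to C1 by a triple bond. N6 bears a negative formal charge and N2 a positive one, and these charges on neighbouring atoms leave the molecule neutral overall. O4 and C1 stand at the two ends of this chain.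

The product `CC(C)[c:3]1[n:6][n:2][c:1](-c2ccccc2)[o:4]1` has no formal charges. Its five-membered ring holds two carbons, two nitrogens and one oxygen, and each ring carbon lies between the oxygen and a ring nitrogen. The new bond is C1-O4, and the ring closes through it. No bond is gone as drawn. C3-O4 drops to a single bond. N6-C3 rises to a double bond. C1-N2 is a triple bond in the reactant and a double bond in the product.

Both levels are run on one set of geometries, from B3LYP-D3(BJ)/def2-SVP; each reaction energy is taken between the reactant and the product, each at its lowest located minimum; electronic energies in the gas phase are used throughout. This step's reaction energy reads -32.5 kcal/mol at B3LYP-D3(BJ)/def2-SVP and -41.8 kcal/mol at ωB97M-V/def2-TZVP: the reaction energy shifts by -9.3 kcal/mol. Among the 134 steps counted for this class, the median shift is -8.9 kcal/mol and eight of ten fall between -9.7 kcal/mol and -8.1 kcal/mol; this step is among those counted and lies inside that span. For a further step in this class, the reaction energy at ωB97M-V/def2-TZVP is estimated as the one at B3LYP-D3(BJ)/def2-SVP less 8.9 kcal/mol, with a margin of 0.8 kcal/mol, as far as that span reaches from the median; the margin is on the shift between the two levels alone, not on how accurate either level is. Applied to this step, the rule turns -32.5 kcal/mol into -41.4 kcal/mol (less 8.9 kcal/mol), where ωB97M-V/def2-TZVP gives -41.8 kcal/mol; 0.4 kcal/mol apart, inside the margin.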